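In the nitrone `C=CC[N+:5](=[CH2:1])[O-:3]` the allyl chain stands on N5, the nitrogen that is bonded to both reacting ends. O3 carries the formal negative charge, N5 the formal positive charge, and C1 is a bare methylene end. In the alkene `C[C:7]([N+](=O)[O-])=[CH2:9]` the methyl group and the nitro group both sit on C7, and C9 is a bare methylene end.

How can these two molecules join? The drawn product has a ring of five atoms: N5, O3, C1 and the two alkene carbons. C1-N5 drops to a single bond. C9-C7 drops to a single bond as well. One way of joining forms C1-C9 and O3-C7, which puts the substituted carbon on the ring oxygen and gives `C=CC[N:5]1[CH2:1][CH2:9][C@:7](C)([N+](=O)[O-])[O:3]1`. The other way forms C1-C7 and O3-C9, which puts the substituted carbon on C1 and gives `C=CCN1C[C@@](C)([N+](=O)[O-])CO1`. Each way comes in an endo and an exo form, with the same bonds in both. That makes four paths. They go by the names endo substituted carbon at oxygen, endo substituted carbon at carbon, exo substituted carbon at carbon and exo substituted carbon at oxygen.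

What would one expect from the structures alone? The forecaster reasoned that the nitro group would polarise the alkene and leave C9 as the electron-poor end. It reasoned that O3 would be the more nucleophilic end of the nitrone. The forecaster expected that O3 would bond to C9 and C1 to C7. Joining O3 to C7 should fight this polarisation. The forecaster argued that such a bond would set the negative character of C7 beside a partly negative oxygen. Both paths at oxygen should therefore lie clearly above both paths at carbon. Within each pair the exo path should lie below the endo path. Repulsion between the nitro oxygens and the nitrone lone pairs should count against the endo form, and the gap within a pair should be smaller than the gap between the pairs.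

What follows is electronic energy at ωB97M-V/def2-TZVP on geometries from B3LYP-D3(BJ)/def2-SVP in the gas phase wherever nothing else is named, with each barrier counted from the separated molecules. The blind forecast that the barriers would rise in the order the exo substituted carbon at carbon path, the endo substituted carbon at carbon path, the exo substituted carbon at oxygen path and the endo substituted carbon at oxygen path does not hold: in rising order of the barrier in electronic energy above the separated molecules at ωB97M-V/def2-TZVP//B3LYP-D3(BJ)/def2-SVP in the gas phase: the endo substituted carbon at carbon path, 4.8 kcal/mol, and the endo substituted carbon at oxygen path, 5.5 kcal/mol, about the same; the exo substituted carbon at oxygen path, 6.9 kcal/mol, and the exo substituted carbon at carbon path, 7.7 kcal/mol, about the same.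

How far has each path come at its saddle point? Bond orders are Wiberg bond orders in the IAO basis, at B3LYP-D3(BJ)/def2-SVP. One optimised structure has 2.07 Å for C1-C9 and 2.23 Å for O3-C7 at the transition state of the endo substituted carbon at oxygen path. There on average the two forming bonds stand at 36% of their change in bond order. C1-C9 is further along than O3-C7 at the transition state of the endo substituted carbon at oxygen path, and the transition state of the endo substituted carbon at oxygen path is early.

The other pair of new bonds appears in the next structure, with 2.24 Å for C1-C7 and 1.90 Å for O3-C9 at the transition state of the endo substituted carbon at carbon path. Here on average the two forming bonds stand at 41% of their change in bond order, and the transition state of the endo substituted carbon at carbon path is central.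

Its exo counterpart comes to 2.26 Å for C1-C7 and 1.92 Å for O3-C9 at the transition state of the exo substituted carbon at carbon path. In this structure on average the two forming bonds stand at 40% of their change in bond order, and the transition state of the exo substituted carbon at carbon path is early.

The remaining saddle point has 2.07 Å for C1-C9 and 2.24 Å for O3-C7 at the transition state of the exo substituted carbon at oxygen path. At this point on average the two forming bonds stand at 34% of their change in bond order. C1-C9 is further along than O3-C7 at the transition state of the exo substituted carbon at oxygen path, and the transition state of the exo substituted carbon at oxygen path is early.

How do the paths stand against one another? The barrier in electronic energy above the separated molecules at ωB97M-V/def2-TZVP//B3LYP-D3(BJ)/def2-SVP in the gas phase of the endo substituted carbon at carbon path and that of the endo substituted carbon at oxygen path lie 0.7 kcal/mol apart, which counts as about the same. The endo substituted carbon at carbon path and the endo substituted carbon at oxygen path lie too close to name a winner. Set against the exo forms, the barrier in electronic energy above the separated molecules at ωB97M-V/def2-TZVP//B3LYP-D3(BJ)/def2-SVP in the gas phase of the endo substituted carbon at carbon path lies 2.1 kcal/mol below that of the exo substituted carbon at oxygen path. In the same way, the barrier in electronic energy above the separated molecules at ωB97M-V/def2-TZVP//B3LYP-D3(BJ)/def2-SVP in the gas phase of the endo substituted carbon at carbon path lies 2.9 kcal/mol below that of the exo substituted carbon at carbon path. The four paths span a range of 2.9 kcal/mol between the lowest and the highest value of the barrier in electronic energy above the separated molecules at ωB97M-V/def2-TZVP//B3LYP-D3(BJ)/def2-SVP in the gas phase in the series.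

What sets the saddle points apart? The next quantity to compare is the synchronicity of the two new bonds. Side by side, in rising order of the synchronicity at the transition state: the endo substituted carbon at oxygen path, 0.71, and the exo substituted carbon at oxygen path, 0.71, about the same; the endo substituted carbon at carbon path, 0.80, and the exo substituted carbon at carbon path, 0.82, about the same.

Where do the four paths end? In rising order of the reaction energy in electronic energy between the separate, relaxed molecules of the two sides at ωB97M-V/def2-TZVP//B3LYP-D3(BJ)/def2-SVP in the gas phase: the endo substituted carbon at oxygen path, -40.9 kcal/mol, and the exo substituted carbon at oxygen path, -40.9 kcal/mol, about the same; the endo substituted carbon at carbon path, -35.5 kcal/mol, and the exo substituted carbon at carbon path, -35.5 kcal/mol, about the same.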